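The bonds to be made in `Br[C:7]#[N+:4][O-:1].CC/[CH:3]=[CH:8]/[N+](=O)[O-]>>CC[C@@H:3]1[C:7](Br)=[N:4][O:1][C@H:8]1[N+](=O)[O-]` are C7-C3 and O1-C8, and no bond has to be broken outright: every other change is a change of bond order. In the nitrile oxide, a bromine atom stands on C7, a triple bond joins C7 to N4, and a single bond joins N4 to O1. The formal charges as drawn are plus on N4 and minus on O1. In the alkene, C3 carries an ethyl group and one hydrogen, and C8 carries the nitro group and one hydrogen. The ethyl and nitro groups stand on opposite sides of the C3-C8 double bond as drawn. The ends of the three-atom unit are C7 and O1, and the ends of the alkene are C3 and C8. The drawn product pairs them in one way: the carbon with the bromine binds the carbon with the ethyl group, and the oxygen binds the carbon with the nitro group.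

Read around the product, the ring runs from C3 to C7, N4, O1 and C8 and back to C3, five atoms in all. Two of its bonds are new, C7-C3 and O1-C8, and the other three were already present in the two partners. C7-N4 drops to a double bond, and C3-C8 drops to a single bond. O1-N4 is drawn single on both sides, and the formal charges on N4 and O1 are gone from the product. C7 keeps its bromine, while C3 and C8 each pass from three attached atoms to four and are stereocentres in the product as drawn.

At the saddle point, the reacting atoms form a ring of five atoms. How high does that saddle point stand?

Energies are electronic, at B3LYP-D3(BJ)/def2-SVP; the barrier is counted from the complex of the two partners; each number in a solvent rests on single points at the gas-phase geometries and is set against the gas phase; 0.5 kcal/mol or less counts as about the same. For closing this ring, the calculation gives a barrier of 10.6 kcal/mol in the gas phase. Acetonitrile raises the barrier by 0.3 kcal/mol in the conductor-like model and raises it by 0.2 kcal/mol in SMD: both count as about the same as in the gas phase. Toluene raises the barrier by 0.2 kcal/mol in the conductor-like model and raises it by 0.4 kcal/mol in SMD: both count as about the same as in the gas phase. In the conductor-like model the barrier comes out about the same in acetonitrile and in toluene: 0.1 kcal/mol apart. Charges are IAO charges. As drawn, the labelled atoms are C3 and C8 of the alkene and C7, N4 and O1 of the nitrile oxide, and the bonds that change at them are C7-C3 and O1-C8, which form, C7-N4 and C3-C8, which drop to a double and a single bond, and O1-N4, drawn single on both sides. The labelled atoms bear 0.21 e less charge, whatever its sign, at the transition state than at the reactant end of the path. Of every 100 steps computed alike whose labelled atoms bear over 0.10 e less charge, signs aside, at the transition state, acetonitrile in the conductor-like model lowers the barrier in 31, leaves it about the same in 37 and raises it in 32: this step is one of the 37 with about the same barrier; in SMD acetonitrile leaves this step's barrier about the same.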